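`C/[N+:7]([CH2-:3])=[CH:6]/c1ccc(F)cc1.O=C[CH:4]=[CH2:8]`

A single group separates the two reactions: the alkene carbon C4 bears a formyl group in `O=C[CH:4]=[CH2:8]` and a methyl group in `C[CH:4]=[CH2:8]`, while the other reactant, `C/[N+:7]([CH2-:3])=[CH:6]/c1ccc(F)cc1`, is the same in both. The formyl reaction is drawn in full as `C/[N+:7]([CH2-:3])=[CH:6]/c1ccc(F)cc1.O=C[CH:4]=[CH2:8]>>C[N:7]1[CH2:3][C@H:4](C=O)[CH2:8][C@@H:6]1c1ccc(F)cc1`, the methyl reaction as `C/[N+:7]([CH2-:3])=[CH:6]/c1ccc(F)cc1.C[CH:4]=[CH2:8]>>C[N:7]1[CH2:3][C@H:4](C)[CH2:8][C@@H:6]1c1ccc(F)cc1`. C3 and C6, the two ends of the shared reactant, bond to C4 and C8 of the alkene: C3-C4 and C6-C8 form, and a ring of five atoms closes. In the same drawing, C6-N7 and C8-C4 each drop to a single bond. The varied group stands directly on C4, an atom that gains a bond, and next to C8, which gains the other one. The drawings fix which bonds must form and leave the energies open. How high is the barrier in each member? At the transition state, how far has each new bond come? Everything below concerns these two reactions alone.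

Unless something else is named, an energy here is an electronic energy at ωB97M-V/def2-TZVP on geometries from B3LYP-D3(BJ)/def2-SVP in the gas phase and a barrier is counted from the separated molecules. On the barrier itself, going from the methyl member to the formyl member lowers the barrier in electronic energy above the separated molecules at ωB97M-V/def2-TZVP//B3LYP-D3(BJ)/def2-SVP in the gas phase by 7.6 kcal/mol, from 2.1 kcal/mol to -5.5 kcal/mol.

Next come the transition states. Bond orders are Wiberg bond orders in the IAO basis and charges are IAO charges, at B3LYP-D3(BJ)/def2-SVP. The transition state is early in both members. The formyl member's transition state is exo and s-trans, the methyl member's exo. The group stands on C4, and the bond to ask about next is C3-C4. How far has it come in each member? In the calculation, the share of its change in bond order that C3-C4 has made at the transition state of the formyl member, 17%, is smaller than that at the transition state of the methyl member, 28%. For the balance of the two new bonds, at the transition state of the methyl member, C3-C4 and C6-C8 are about equally far along. Turning to the other new bond, the two members are about the same in the share of its change in bond order that C6-C8 has made and the charge on C6, all at the transition state.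

Charges on the reacting carbons set the members apart. At the atom bearing the group, the charge on C4 at the transition state of the formyl member, -0.22 e, is more negative than that at the transition state of the methyl member, -0.14 e. At its neighbour in the alkene, the charge on C8 at the transition state of the formyl member, -0.28 e, is more positive than that at the transition state of the methyl member, -0.32 e, and at the atom that meets C4, the charge on C3 at the transition state of the methyl member, -0.27 e, is more negative than that at the transition state of the formyl member, -0.24 e.

Where does the step end? The reaction energy in electronic energy between the separate, relaxed molecules of the two sides at ωB97M-V/def2-TZVP//B3LYP-D3(BJ)/def2-SVP in the gas phase for the methyl member, -72.2 kcal/mol, and that for the formyl member, -71.8 kcal/mol, are about the same. Energies from the geometry optimisation itself make a second pair of barriers: the barrier in electronic energy above the separated molecules at B3LYP-D3(BJ)/def2-SVP in the gas phase for the methyl member, 0.0 kcal/mol, is higher than that for the formyl member, -7.7 kcal/mol.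

Which way does the share of C3-C4 at the transition state go with the barrier?

In this pair the lower barrier in electronic energy above the separated molecules at ωB97M-V/def2-TZVP//B3LYP-D3(BJ)/def2-SVP in the gas phase goes with the smaller share of its change in bond order that C3-C4 has made at the transition state.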